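`CC(C)O[C:9](=[O:3])[CH:6]=[C:1]=[O:5].C[C:8](CC(F)F)=[O:7]>>CC(C)O[C:9]1=[CH:6][C:1](=[O:5])[O:7][C@:8](C)(CC(F)F)[O:3]1`

`c1ccc([C:9]([CH:6]=[C:1]=[O:5])=[O:3])cc1.C[C:8](CC(F)F)=[O:7]>>C[C@:8]1(CC(F)F)[O:3][C:9](c2ccccc2)=[CH:6][C:1](=[O:5])[O:7]1`

One class holds both reactions shown: taken from left to right as drawn, either one is a [4+2] cycloaddition of an alpha-oxoketene with a carbonyl compound to a 1,3-dioxin-4-one.

A single group separates the two reactions: the isopropoxy member carries an isopropoxy group on C9, and the phenyl member carries a phenyl group there. On the left-hand side of each reaction stand two molecules. One is the alpha-oxoketene, a chain that runs from the carbonyl oxygen O3 through C9 and C6 to the ketene carbon C1 and its oxygen O5. The other, common to both members, is a ketone whose carbonyl carbon C8, double-bonded to O7, bears a methyl group and a difluoroethyl group. The right-hand side of each reaction is one molecule with a six-membered ring. Its ring runs from O3 through C9, C6, C1, O7 and C8 back to O3. The bonds that the right-hand side has and the left-hand side lacks are O3-C8 and C1-O7. Three double bonds of the left-hand side are gone: O3-C9 drops to a single bond, C6-C1 drops to a single bond, and C8-O7 drops to a single bond. In their place, C9-C6 rises to a double bond. On both sides the changed group stands directly on C9, one of the atoms whose bonds change. The new bond O3-C8 begins one atom away from C9, at O3, and the new bond C1-O7 lies across the ring.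

Two reaction energies within 1.0 kcal/mol of each other are too close to call; otherwise the more negative one is named as the lower; only the medium changes; the reaction energies stay electronic and at B3LYP-D3(BJ)/def2-SVP; the same structures, those optimised in the gas phase, are used in both media; one definition serves both members: right-hand side less left-hand side, taken between the separate, relaxed molecules of the two sides.

Taken in the gas phase, the reaction energy is -19.6 kcal/mol in the isopropoxy member's case and -31.7 kcal/mol in the phenyl member's, so that the phenyl member lies 12.1 kcal/mol lower.

The isopropoxy member's reaction energy in a conductor-like polarizable continuum model of toluene amounts to -18.9 kcal/mol, the phenyl member's to -30.0 kcal/mol: a difference of 11.1 kcal/mol, and the phenyl member lies lower.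

The difference, the phenyl member's reaction energy less the isopropoxy member's, is what a formal exchange would cost or give: the phenyl member's reaction forwards together with the isopropoxy member's backwards.

The shifts from the gas phase to the conductor-like model of toluene are +0.7 kcal/mol (the isopropoxy member) and +1.7 kcal/mol (the phenyl member); the difference between the two changes by 1.0 kcal/mol, from -12.1 kcal/mol to -11.1 kcal/mol.

Within the class (824 counted pairs from 468 reactions), the median sizes are 0.9 kcal/mol for the shift of a reaction energy and 0.3 kcal/mol for the change of a difference; in eight pairs out of ten the change stays at 0.6 kcal/mol or less; ranking is possible in the gas phase for 551 pairs: in the conductor-like model of toluene the ranking comes out the same in 524, opposite in none, too close to call in 27; this pair was itself counted.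

For a pair of the class that was not counted, no correction is applied: the difference in the gas phase is taken over in the conductor-like model of toluene, and eight times out of ten that misses by 0.6 kcal/mol or less; the lower member stays the lower in 524 of 551 pairs that can be ranked; single reaction energies are shifted at least twice as much, 0.9 kcal/mol against 0.3 kcal/mol in the median; whether the continuum model is right in itself, these counts do not say.

Carried over unchanged, this pair's difference would be off by 1.0 kcal/mol, outside the 0.6 kcal/mol allowed; the ranking is the same both times: the phenyl member lies lower in the gas phase and in the conductor-like model of toluene.

How often such an estimate holds was counted on some computed cases of the class; for further cases it may hold less often.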